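How high is the barrier of this one step, in which three partners have to meet? The step as drawn: `[OH:3]C1(C)CCN(CC1)c1ncc(-c2cnnc3c2cc(c(OC)c3)OC)cc1.C[C:6]([n+:4]1ccc(N(C)C)cc1)=O.[C:8]([O-:9])(=O)C>>C1CN(CCC1(C)[O:3][C:6](C)=O)c1ccc(cn1)-c1c2c(nnc1)cc(c(OC)c2)OC.O=[C:8]([OH:9])C.CN(c1cc[n:4]cc1)C`.

As drawn, the step is an acyl transfer from an acyl pyridinium ion to an alcohol, with a carboxylate taking the proton.

What do the structures show before any calculation enters? In the substrate the hydroxyl group, O3 with H3, stands on a tertiary carbon that also carries a methyl group. The other rings of the substrate hold none of the bonds that change. In the acetyl dimethylaminopyridinium, the acetyl carbon C6 is bonded to the ring nitrogen N4, which bears the formal positive charge. The acetate has the formal negative charge, and O9 is one of its oxygens, bonded to C8.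

Two bonds form, O3-C6 and H3-O9. Two bonds break, C6-N4 and O3-H3. A sceptic wants to know several things here. How far apart are O3 and C6 in the transition state? Does H3 stand nearer O3 or O9? Has C6-N4 stretched at all?

A length means little without a reference, so the references come next. The reactant has a C6-N4 length of 1.45 Å at the start of the path and O3-H3 measuring 1.00 Å in the path's first minimum. For the two new bonds the reference lies in the product, with O3-C6 at 1.36 Å at the end of the path and H3-O9 measuring 0.97 Å in the path's last minimum. Against these, the saddle point shows lengths of 1.94 Å for O3-C6 and 1.14 Å for H3-O9 and 1.52 Å for C6-N4 and 1.28 Å for O3-H3 at the transition state.

Can lengths alone say how much of each bond is present? A second measure is needed, and here, GFN2-xTB yielded the bond orders, of Wiberg's kind. The two forming bonds stand at an O3-C6 bond order of 0.37 at the saddle and an H3-O9 bond order of 0.50. The two breaking bonds have a C6-N4 bond order of 0.84 and an O3-H3 bond order of 0.33. What of the acetate, whose oxygen takes up the proton? Its carbon-oxygen link appears with a C8-O9 bond order of 1.27.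

That leaves the question asked at the outset, and it needs a stated convention. For the energies, the zero is the path's first minimum, in gas-phase electronic energy; in that minimum the molecules lie together as a single complex. Both geometries and energies were taken from OrbMol v2, a neural network potential. The potential approximates ωB97M-V in def2-TZVPD. Every electronic energy carries a correction from a small network trained on related steps at the potential's target DFT level. On that footing the computation finds a 10.7 kcal/mol barrier. The start is one located arrangement of the partners, in one conformer, which need not be the lowest.

One thing remains to be known: where does the step finish? The answer is a reaction energy of -12.9 kcal/mol, between the two end minima, where the products remain together as one complex. Electronic energies contain no zero-point energy, while a hydrogen moves in this step. At the end of this path the pyridine has left the carbon; a shallow tetrahedral adduct on the way is not ruled out at the reference level.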